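The anion `CC(C)(C)[O-:9]` carries its formal negative charge on O9, an oxygen bound to a carbon with three methyl groups. Its partner `C[C:2]1(C)C[O:7]1` is a three-membered cyclic ether. In that ring O7 joins a methylene carbon to C2, and C2 bears two methyl groups. In the step considered, O9-C2 forms and C2-O7 breaks, so the ring opens and the formal charge passes to O7, as drawn in `CC(C)(C)OC(C)(C)C[O-]`.

The forecaster reasoned that the barrier would depend on how accessible C2 is to the incoming oxygen. It reasoned that a tertiary alkoxide meeting a carbon with two methyl groups would press methyl groups against each other at the transition state. The opening of the small ring and the polar medium were expected to give some relief, but the barrier was still expected to lie above that of an attack on an open ring carbon. For the reaction energy, the forecaster argued that opening the ring into an ordinary ether should be strongly favourable, and that a primary alkoxide should be stabilised by the medium at least as well as the tertiary one. The forecaster thought that the packed ether product would take back part of this gain, so that the step should remain clearly downhill.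

An energy needs a convention: the level is ωB97M-V/def2-TZVP//B3LYP-D3(BJ)/ma-def2-SVP (with p functions on hydrogen) in a conductor-like polarizable continuum model of methanol and the energies are given in electronic energy, unless something else is named; a barrier is counted from the separated molecules; the geometries were optimised in that medium too. For the saddle point of this displacement the calculation gives an 18.6 kcal/mol barrier in electronic energy above the separated molecules at ωB97M-V/def2-TZVP//B3LYP-D3(BJ)/ma-def2-SVP (with p functions on hydrogen) in a conductor-like polarizable continuum model of methanol. On the height of the barrier, the blind forecast of 29.0 kcal/mol for the barrier in electronic energy above the separated molecules at ωB97M-V/def2-TZVP//B3LYP-D3(BJ)/ma-def2-SVP (with p functions on hydrogen) in a conductor-like polarizable continuum model of methanol lies 10.4 kcal/mol over the calculated value. The balance between the two sides comes out as a reaction energy of -18.0 kcal/mol in electronic energy between the separate, relaxed molecules of the two sides at ωB97M-V/def2-TZVP//B3LYP-D3(BJ)/ma-def2-SVP (with p functions on hydrogen) in a conductor-like polarizable continuum model of methanol. The blind forecast of -16.0 kcal/mol for the reaction energy in electronic energy between the separate, relaxed molecules of the two sides at ωB97M-V/def2-TZVP//B3LYP-D3(BJ)/ma-def2-SVP (with p functions on hydrogen) in a conductor-like polarizable continuum model of methanol lies 2.0 kcal/mol over the calculated value and counts as a hit.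

The same saddle point can be quoted in other kinds of energy. As a start, going from electronic energy to electronic energy with zero-point energy at B3LYP-D3(BJ)/ma-def2-SVP (with p functions on hydrogen) in a conductor-like polarizable continuum model of methanol moves the barrier, counted from the separated molecules, by 0.1 kcal/mol, which counts as about the same. One kind further, going from electronic energy to enthalpy at B3LYP-D3(BJ)/ma-def2-SVP (with p functions on hydrogen) in a conductor-like polarizable continuum model of methanol moves the barrier, counted from the separated molecules, by 0.2 kcal/mol, which counts as about the same. The free energy of activation is the difference in free energy between the transition state and its reference state, the quantity that enters the rate expression of transition state theory. At this stage, going from electronic energy to free energy (harmonic, 1 atm) at B3LYP-D3(BJ)/ma-def2-SVP (with p functions on hydrogen) in a conductor-like polarizable continuum model of methanol raises the barrier, counted from the separated molecules, by 10.6 kcal/mol. With the low modes treated differently, going from electronic energy to free energy (low modes after Grimme, 1 atm) at B3LYP-D3(BJ)/ma-def2-SVP (with p functions on hydrogen) in a conductor-like polarizable continuum model of methanol raises the barrier, counted from the separated molecules, by 11.2 kcal/mol. The standard state remains to be chosen, and the harmonic treatment then yields a 27.3 kcal/mol barrier in free energy (harmonic, 1 M) above the separated molecules at ωB97M-V/def2-TZVP//B3LYP-D3(BJ)/ma-def2-SVP (with p functions on hydrogen) in a conductor-like polarizable continuum model of methanol.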